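`C[c:6]1[c:2](N)[n:1]o[cH:5]1`

What stands at the reacting atoms? An amino group sits on C2, a methyl group on C6 next to it and a hydrogen on C5, while N1 carries nothing beyond its two ring neighbours: `C[c:6]1[c:2](N)[n:1]o[cH:5]1>>C[C:6]1=[C:2](N)[N:1]2O[C@H:5]21`. The reactant is an isoxazole, a five-membered ring in which one oxygen lies between N1 and C5.

What changes in this step is this: a carbon-nitrogen bond forms, an aromatic carbon-carbon bond becomes a double bond, an aromatic carbon-carbon bond becomes a single bond, an aromatic carbon-nitrogen bond becomes a single bond, an aromatic carbon-oxygen bond becomes a single bond and an aromatic nitrogen-oxygen bond becomes a single bond; the class of this step holds steps that start from one molecule, taken from two public data sets and computed anew, that share one pattern of such changes with it. The class takes in which changing bonds share an atom and leaves out all else in a structure; in size the members go up to 10 non-hydrogen atoms.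

Which atoms join? N1 and C5 are the two ring atoms bonded to the oxygen, and C5-N1 forms between them, across the ring.

What becomes of the other ring bonds at these atoms? C6-C5 drops to a single bond, C2-N1 drops to a single bond, and C2-C6 rises to a double bond.

What is new in the product? It is a bicyclic isomer of the reactant. Two rings share the new bond C5-N1: a three-membered ring of N1, the oxygen and C5, and a four-membered ring of N1, C2, C6 and C5. N1 now bears three ring bonds, to C2, the oxygen and C5. C5 now bears the oxygen, N1, C6 and its hydrogen, and is drawn as a stereocentre. The double bond in the four-membered ring carries the amino group at C2 and the methyl group at C6.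

Counted from the minimum at the reactant end of the path: electronic energies, gas phase, geometries from B3LYP-D3(BJ)/def2-SVP throughout. +0.9 kcal/mol: by so much this step's barrier moves from B3LYP/def2-SVP, 94.4 kcal/mol, to B3LYP-D3(BJ)/def2-SVP, 95.3 kcal/mol. Of its class 33 steps are computed alike: for them that move has a median of +0.4 kcal/mol, and eight of ten lie between 0.0 kcal/mol and +0.7 kcal/mol: this step lies over the upper end of that span. In the median the class hardly moves, by +0.4 kcal/mol: what matters is the allowance; the barrier at B3LYP-D3(BJ)/def2-SVP of a next step computed alike is estimated by its barrier at B3LYP/def2-SVP with the class's median added, give or take 0.4 kcal/mol: it held in eight of ten or more of these steps. With nothing added this step's barriers at B3LYP/def2-SVP and at B3LYP-D3(BJ)/def2-SVP lie 0.9 kcal/mol apart; the sum with the median, 94.8 kcal/mol, is 0.5 kcal/mol off, outside the allowance. This step is one of the 33 steps counted.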